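The bonds to be made and broken are read from the labelled reaction `O=[C:7]=[CH:6]Br.C1COC([CH:8]=[O:4])O1>>O=[C:7]1[C@H:6](Br)[C@@H:8](C2OCCO2)[O:4]1`. The step drawn here, read from left to right, is a [2+2] cycloaddition of a ketene with a carbonyl compound to a beta-lactone. Two bonds form, C6-C8 and C7-O4, and each joins an atom of one reactant to an atom of the other. The first reactant is bromoketene, `O=[C:7]=[CH:6]Br`, in which C7 is the central carbon of two cumulated double bonds and C6 is the terminal carbon that bears the bromine atom. The second reactant is an aldehyde, `C1COC([CH:8]=[O:4])O1`, with C8 as its carbonyl carbon and O4 as its carbonyl oxygen. C8 bears a dioxolane ring, attached through the acetal carbon of that ring. The dioxolane is a five-membered ring that holds two oxygen atoms. The drawing marks no bond as broken outright. C6-C7 drops to a single bond, and C8-O4 drops to a single bond. The product, `O=[C:7]1[C@H:6](Br)[C@@H:8](C2OCCO2)[O:4]1`, is one molecule, and its lactone ring has four members. In that ring C7 is the carbonyl carbon and O4 is the ring oxygen, while the bromine atom on C6 and the dioxolane ring on C8 stand on neighbouring carbon atoms. C6 and C8 are both stereocentres in the product, each with its configuration specified in the drawing; neither is a stereocentre in the reactants.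

Everything here is at B3LYP-D3(BJ)/def2-SVP in the gas phase, the geometries and harmonic frequencies too; throughout this class two molecules become one; for both reaction energies the reactant side's energy is taken off the product side's: a difference between the separate, relaxed molecules of the two sides; free energies are for ideal gases at 298.15 K, each species at 1 atm. This step has an electronic reaction energy of -42.1 kcal/mol; in free energy it stands at -23.9 kcal/mol: a correction of +18.2 kcal/mol. Two molecules end as one, so free motion has turned into vibration: the entropy term alone comes to +14.6 kcal/mol; zero-point energy and thermal enthalpy make up the other +3.6 kcal/mol of the correction. Class aside, over 22,021 computed steps in which two molecules become one, none larger than 28 non-hydrogen atoms, the correction has a median of +18.1 kcal/mol, and four in five lie between +16.1 kcal/mol and +19.7 kcal/mol; so a step of no known class is estimated by its electronic reaction energy plus 18.1 kcal/mol, with 2.0 kcal/mol as the margin. The margin is too narrow for some kinds of joining, though, whose correction is only about 15 kcal/mol. Counting this class alone, 383 steps give a median correction of +18.2 kcal/mol, four in five between +17.1 kcal/mol and +19.0 kcal/mol; this step lies inside that range. The class's rule gives a further step's reaction energy in free energy as its electronic reaction energy plus 18.2 kcal/mol, give or take 1.1 kcal/mol (how far that range reaches from its median); neither margin says how accurate a reaction energy is at this level: each measures the spread of the correction. Worked on this step, the rule by the count of molecules gives -24.0 kcal/mol; computed: -23.9 kcal/mol; 0.1 kcal/mol apart, inside the count's margin of 2.0 kcal/mol. With the class's median, -42.1 kcal/mol plus 18.2 kcal/mol, the estimate for this step, -23.9 kcal/mol, meets the computed value to the tenth; the nearer estimate is the class's.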